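Three bonds are made or broken in `C[C@@H:2](Cc1ccccc1)[C:4](=O)[CH:1]=[N+:8]=[N-:5]>>C[C@@H:2](Cc1ccccc1)[CH:1]=[C:4]=O.[N:8]#[N:5]`: C2-C1 forms, C2-C4 breaks and C1-N8 breaks. The step drawn here, read from left to right, is a Wolff rearrangement. The reactant, `C[C@@H:2](Cc1ccccc1)[C:4](=O)[CH:1]=[N+:8]=[N-:5]`, is a single molecule, a diazo ketone. Its carbonyl carbon C4 carries the oxygen and has two carbon neighbours, C2 on one side and C1 on the other. C1 is the diazo carbon: it bears one hydrogen and a double bond to N8. N8 carries the formal positive charge and is double-bonded to N5, which carries the formal negative charge. C2 is a stereocentre with four different substituents: a hydrogen, a methyl group, a benzyl group and C4. The methyl group and the benzyl group with its phenyl ring hold no reacting atom, and none of their own bonds changes in the drawing. The right-hand side has two molecules. `C[C@H:2]([CH:1]=[C:4]=O)Cc1ccccc1` is a ketene: in the new C2-C1 bond, the carbon bearing the methyl and benzyl groups is now attached to C1, C4-C1 rises to a double bond, and C4 now bears C1 and the oxygen in a cumulated chain. `[N:8]#[N:5]` is the nitrogen molecule, made of N8 and N5, whose drawn double bond becomes a triple bond and which carry no formal charge. The labelled drawing gives C2 the same handedness on both sides, with C1 in the place that C4 held on the left. The geometries come from B3LYP-D3(BJ)/def2-SVP; the barriers, electronic energies in the gas phase, count from the reactant at its lowest located minimum. The barrier of this step: 41.6 kcal/mol at B3LYP-D3(BJ)/def2-SVP; 37.1 kcal/mol at B3LYP-D3(BJ)/def2-TZVP; the move, -4.5 kcal/mol. In its class, 103 steps computed alike, the same change comes to -5.7 kcal/mol in the median and to between -6.2 kcal/mol and -4.9 kcal/mol in eight of ten: this step lies over the upper end of that span. What to allow for on a next step of this class computed alike: 0.8 kcal/mol around the barrier at B3LYP-D3(BJ)/def2-SVP with the class's median added, as in eight of ten or more of these steps. On this step itself 41.6 kcal/mol with the median added gives 35.9 kcal/mol, 1.2 kcal/mol from the 37.1 kcal/mol at B3LYP-D3(BJ)/def2-TZVP: outside that allowance; without the median added the miss is 4.5 kcal/mol; this step is one of the 103 steps counted.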